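`CC/[CH:1]=[N+:3](/C)[O-:8].FC(F)(F)[C:4]#[N:6]`

Ring to keep in view: five atoms, C1, N3, O8, C4 and N6, and every bond that changes in this step lies on it. The reaction as drawn: `CC/[CH:1]=[N+:3](/C)[O-:8].FC(F)(F)[C:4]#[N:6]>>CC[C@@H:1]1[N:3](C)[O:8][C:4](C(F)(F)F)=[N:6]1`.

Left side, one partner: `CC/[CH:1]=[N+:3](/C)[O-:8]`. C1 carries an ethyl group and one hydrogen and is double-bonded to N3. N3 carries a methyl group and the formal plus charge, and O8 is bonded to N3 and holds the formal minus charge. Other partner: `FC(F)(F)[C:4]#[N:6]`, with C4 triple-bonded to N6 and a trifluoromethyl group on C4. Right side: `CC[C@@H:1]1[N:3](C)[O:8][C:4](C(F)(F)F)=[N:6]1`. Walking round the ring there: C1 to N3, N3 to O8, O8 to C4, C4 to N6, N6 back to C1. The formal charges are gone. The trifluoromethyl group stays on C4, the ethyl group on C1 and the methyl group on N3.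

As drawn, from left to right, this step is a 1,3-dipolar cycloaddition of a nitrone to a cyano group.

Reading the drawing bond by bond: two bonds form, C1-N6 and O8-C4. C1-N3 drops to a single bond. N6-C4 drops to a double bond. N3-O8 is drawn single on both sides. Still open are the height of the climb and the place of the transition state on the path.

The setting, unless another is named: electronic energy, B3LYP-D3(BJ)/def2-SVP, the gas phase, with a barrier measured from the complex of the two partners. The bond orders are of Wiberg's kind, in the IAO basis.

Look at C1 and N6, and at O8 and C4. In the calculation, 3% of the way along the stretch of the path in which the bonds change, the electronic energy at B3LYP-D3(BJ)/def2-SVP in the gas phase lies 3.5 kcal/mol above the complex of the two partners; C1-N6 measures 2.66 Å (bond order 0.05), O8-C4 measures 2.28 Å (0.12).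

Where does the transition state lie? The transition state lies at 51% of the stretch of the path in which the bonds change.

How high is it? The saddle point comes out with a barrier of 12.0 kcal/mol at B3LYP-D3(BJ)/def2-SVP in the gas phase, in electronic energy, above the complex of the two partners. Beside it stands a barrier of 12.3 kcal/mol at ωB97M-V/def2-TZVP//B3LYP-D3(BJ)/def2-SVP in the gas phase, in electronic energy, above the complex of the two partners.

And how far have the bond changes come there? Judged by how far the bond changes have come at the transition state, 37% on average (under 40% early, over 60% late), the transition state is early; the per cent of the stretch says where it lies on the way, which is another measure. Along the path the bonds change in one stage.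

Back to C1-N6 and O8-C4. 98% of the way along the stretch of the path in which the bonds change, the electronic energy at B3LYP-D3(BJ)/def2-SVP in the gas phase lies 15.3 kcal/mol below the complex of the two partners; C1-N6 measures 1.54 Å (bond order 0.92), O8-C4 measures 1.38 Å (1.02).

From the point at 98% of that stretch the energy has 7.7 kcal/mol yet to fall to the minimum at the product end of the path. The calculation gives a reaction energy of -23.0 kcal/mol at B3LYP-D3(BJ)/def2-SVP in the gas phase, in electronic energy, between the minima at the two ends of the path.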